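Start with the groups on the ring in `C1CC1[C:4]1=[CH:1][CH:8]=[CH:9][C@H:6]1[SiH3:7]>>C1CC1[C:4]1=[CH:6][C@H:9]([SiH3:7])[CH:8]=[CH:1]1`: C6 carries a silyl group and one hydrogen, its neighbour C4 carries a cyclopropyl group and no hydrogen, and its other neighbour C9 carries one hydrogen. The step drawn here, read from left to right, is a [1,5]-sigmatropic shift of a silyl group around a cyclopentadiene ring.

The reactant is a five-membered carbon ring, and going round it the atoms run C4, C1, C8, C9, C6. C6 is its one saturated carbon and the stereocentre of the molecule. The other four ring carbons carry the two double bonds, C1-C4 and C9-C8, with the single bond C8-C1 between them. C1 and C8 each carry one hydrogen. The silyl group is three hydrogens on Si7, and Si7 is joined to the ring through C6 alone. The cyclopropyl group is a three-membered carbon ring joined to C4 through one of its carbons, and none of its bonds changes in this step.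

Six bonds change. Si7-C6 breaks and Si7-C9 forms, so the silyl group leaves C6 for its ring neighbour C9. C6 and C9 stay joined by a single bond on both sides of the arrow. Around the rest of the ring the double bonds change places: C9-C8 drops to a single bond, C8-C1 rises to a double bond, C1-C4 drops to a single bond, and C6-C4 rises to a double bond. What is new in the product: C9 is now the saturated ring carbon and the stereocentre, with the silyl group and one hydrogen on it; C6 is a double-bond carbon with one hydrogen; and the silyl-bearing carbon and C4 now have C6 between them.

On geometries from B3LYP-D3(BJ)/def2-SVP throughout: electronic energies in the gas phase, with barriers from the reactant at its lowest located minimum. This step's barrier is 14.7 kcal/mol at B3LYP-D3(BJ)/def2-SVP and 14.5 kcal/mol at B3LYP-D3(BJ)/def2-TZVP: it moves by -0.2 kcal/mol. The 212 steps of its class computed alike show -0.1 kcal/mol in the median for that change, eight of ten between -0.5 kcal/mol and +0.3 kcal/mol: this step lies inside that span. The class's median move, -0.1 kcal/mol, is small: what counts on a next step of this class computed alike is the allowance: the barrier at B3LYP-D3(BJ)/def2-SVP with the median added came within 0.4 kcal/mol of the barrier at B3LYP-D3(BJ)/def2-TZVP in eight of ten or more of these steps. For this step the sum is 14.6 kcal/mol and the barrier at B3LYP-D3(BJ)/def2-TZVP 14.5 kcal/mol: 0.1 kcal/mol apart, within the allowance.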